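Read from the structures as drawn, the diene `CO[c:3]1[cH:2][cH:1]o[cH:8]1` is a five-membered ring holding one oxygen atom, and that oxygen lies between C1 and C8. C3 carries a methoxy group and is bonded to C8 and to C2; C1, C2 and C8 each bear one hydrogen. The partner `[CH2:5]=[CH:6][N+](=O)[O-]` has a nitro group on C6 and a methylene end at C5. With labels the step is `CO[c:3]1[cH:2][cH:1]o[cH:8]1.O=[N+]([O-])[CH:6]=[CH2:5]>>CO[C:3]1=[CH:2][C@H:1]2O[C@@H:8]1[C@@H:6]([N+](=O)[O-])[CH2:5]2`.

Two new bonds are needed: C1-C5 forms and C8-C6 forms. In the drawn product `CO[C:3]1=[CH:2][C@@H:1]2[CH2:5][C@H:6]([N+](=O)[O-])[C@H:8]1O2`, C2-C3 rises to a double bond and C5-C6 drops to a single bond. The ring oxygen remains bonded to C1 and C8 and becomes a bridge in the bicyclic product, and the nitro-bearing C6 ends up next to C8, the carbon adjacent to the methoxy-bearing C3. At the saddle point the reacting atoms form a ring of six atoms, and its shape is endo. The saddle point and the minima on both sides were optimised at B3LYP-D3(BJ)/def2-SVP, and every other level enters as a single point on those geometries.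

How high is the barrier, and by how much does the number differ once another level is applied to the same set of geometries? A convention comes before any energy: barriers are counted from the separated molecules; unless something else is named they are given in electronic energy, in the gas phase, at B3LYP-D3(BJ)/def2-SVP.

The shifts are taken one level at a time. With the same basis set, set against B3LYP-D3(BJ)/def2-SVP, B3LYP/def2-SVP//B3LYP-D3(BJ)/def2-SVP raises the barrier, counted from the separated molecules, by 8.8 kcal/mol, both in electronic energy in the gas phase. For the next level, set against B3LYP-D3(BJ)/def2-SVP, PBE0-D3(BJ)/def2-SVP//B3LYP-D3(BJ)/def2-SVP lowers the barrier, counted from the separated molecules, by 3.0 kcal/mol, both in electronic energy in the gas phase. Turning to the other basis set, set against B3LYP-D3(BJ)/def2-SVP, M06-2X/def2-TZVP//B3LYP-D3(BJ)/def2-SVP raises the barrier, counted from the separated molecules, by 5.3 kcal/mol, both in electronic energy in the gas phase. Finally, set against B3LYP-D3(BJ)/def2-SVP, ωB97M-V/def2-TZVP//B3LYP-D3(BJ)/def2-SVP raises the barrier, counted from the separated molecules, by 5.9 kcal/mol, both in electronic energy in the gas phase.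

What, then, are the barriers themselves? For this one saddle point, on the geometries optimised at B3LYP-D3(BJ)/def2-SVP, the saddle point's and those of the minima on both sides, the barrier in electronic energy above the separated molecules in the gas phase comes to 6.0 kcal/mol at B3LYP-D3(BJ)/def2-SVP, 14.8 kcal/mol at B3LYP/def2-SVP, 11.3 kcal/mol at M06-2X/def2-TZVP, 3.1 kcal/mol at PBE0-D3(BJ)/def2-SVP and 11.9 kcal/mol at ωB97M-V/def2-TZVP.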